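How high is the barrier to the one new bond in this step? The step as drawn is `n1c(S)c2ncn(c2nc1)C[C@]1(C)OC([C:7](=[CH2:2])C1)=O.C[CH:9]C>>Sc1c2ncn(c2ncn1)C[C@]1(C[C:7](C(O1)=O)[CH2:2][CH:9](C)C)C`. The drawing shows an attack of a carbon radical at the methylene carbon of an alkene that bears a carbonyl group.

What has to be known first? One bond forms, C2-C9, and nothing is drawn as breaking. C2-C7 turns into a single bond, and in the product C7 carries the unpaired electron. Which groups stand on the reacting atoms? C2 is a bare methylene carbon, C9 bears two methyl groups, and C7 is bonded to the ring carbonyl carbon and to a ring methylene carbon. The substrate holds a five-membered ring with one oxygen atom in it, and its quaternary carbon carries a methyl group and a methylene link to a fused heterocycle bearing sulfur.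

Now the geometry. How far apart are C2 and C9 at the transition state, and how does C2-C7 look there beside the alkene of the substrate? The calculation shows a C2-C7 separation of 1.32 Å in the path's first minimum. Set beside it come C2-C9 at 2.38 Å at the saddle and C2-C7 at 1.34 Å in the transition structure.

Then the energy. For all that comes next, barriers start from the complex of the two partners, as gas-phase electronic energy. The source of the energies and geometries is a neural network potential, OrbMol v2. The step has a barrier of 2.1 kcal/mol. The start is one located arrangement of the partners, in one conformer, which need not be the lowest.

Where does the step finish? The finished bonds show C2-C9 of length 1.55 Å at the end of the path and C2-C7 at 1.48 Å at the path's end. The calculation returns a -31.2 kcal/mol reaction energy between the minima at either end. The potential stands in for ωB97M-V/def2-TZVPD.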